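`C=[C:3]1C[N:2]=[CH:6][O:8]1`

The ring of atoms in which the bonds change, four atoms at the saddle point, is made up of C3, N2, C6 and O8 in the step `C=[C:3]1C[N:2]=[CH:6][O:8]1>>C=[C:3]1C[N:2]1[CH:6]=[O:8]`. A class here gathers steps in which the same bonds change; in this step a carbon-nitrogen bond forms, a carbon-oxygen bond breaks, a carbon-oxygen single bond becomes a double bond and a carbon-nitrogen double bond becomes a single bond; its fellow members are steps that start from one molecule, from two public data sets, recomputed here. The sorting looks at the changing bonds and at which of them share an atom, at nothing beyond in the molecule; the members hold up to 9 non-hydrogen atoms.

The reactant is a neutral five-membered ring of O8, C6, N2, a methylene carbon and C3. C6 bears one hydrogen and stands between O8, to which it is singly bonded, and N2, to which it is doubly bonded. N2 carries no hydrogen and has C6 and the ring methylene carbon as its two neighbours. C3 is singly bonded to O8 and to the ring methylene carbon, and it carries an exocyclic methylene group through a carbon-carbon double bond. The ring methylene carbon links C3 to N2, so these two atoms stand one atom apart. In the step, C3-N2 forms and C3-O8 breaks. C6-O8 rises to a double bond, and C6-N2 drops to a single bond. The product has a new three-membered ring of C3, N2 and the ring methylene carbon. C3 now bears N2 in place of O8, N2 bears a formyl group built from C6 and O8, and O8 is a terminal carbonyl oxygen on C6 alone.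

The two barriers are taken from the minimum at the reactant end of the path; one level serves throughout, B3LYP-D3(BJ)/def2-SVP in the gas phase, for geometries and harmonic frequencies too; in this class one molecule passes through the saddle point. A barrier with zero-point energy is the electronic barrier plus the change in the energy that vibrations retain at absolute zero. -3.7 kcal/mol: that is the correction of this step, whose barrier is 70.0 kcal/mol in electronic energy and 66.3 kcal/mol with zero-point energy. Four in five of 46 counted steps of the class show a correction from -3.1 kcal/mol to -1.1 kcal/mol, median -2.1 kcal/mol; this step's correction lies under that range. For a further step of the class: its electronic barrier less 2.1 kcal/mol, margin 1.0 kcal/mol: enough in at least four of five counted steps. Tried on this step: 70.0 kcal/mol with 2.1 kcal/mol taken off comes to 67.9 kcal/mol; the calculation gives 66.3 kcal/mol: 1.6 kcal/mol off, outside the margin.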